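`CC[N+:6](=[CH2:5])[O-:4].FC(F)[C:7](C1CC1)=[O:8]`

Five atoms make up the ring in which the bonds change: O4, N6 and C5 from one partner, C7 and O8 from the other. Here is the step as drawn, to read atom by atom: `CC[N+:6](=[CH2:5])[O-:4].FC(F)[C:7](C1CC1)=[O:8]>>CC[N:6]1[CH2:5][O:8][C@:7](C(F)F)(C2CC2)[O:4]1`.

As drawn, from left to right, this step is a 1,3-dipolar cycloaddition of a nitrone to a carbonyl group.

Left side, the dipole: `CC[N+:6](=[CH2:5])[O-:4]`. N6 is its middle atom. It carries the ethyl group and a formal positive charge, it is double-bonded to the methylene end C5, and it is single-bonded to O4, which carries a formal negative charge. The carbonyl partner is `FC(F)[C:7](C1CC1)=[O:8]`: C7 is double-bonded to O8 and bears the difluoromethyl group and the cyclopropyl group.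

Right side: `CC[N:6]1[CH2:5][O:8][C@:7](C(F)F)(C2CC2)[O:4]1`. The five atoms are now closed into a ring, in the order N6, C5, O8, C7, O4 and back to N6. The ethyl group stays on N6, both substituents stay on C7, and the formal charges are gone. Two bonds form: C5-O8 closes one side of the ring and O4-C7 closes the other. Reading the two sides against each other, C5-N6 drops to a single bond and O8-C7 drops to a single bond. N6-O4 is drawn single on both sides.

Two conventions for everything below. The level is B3LYP-D3(BJ)/def2-SVP in the gas phase and the energies are given in electronic energy, unless something else is named; a barrier is counted from the complex of the two partners. The bond orders are of Wiberg's kind, in the IAO basis and the charges are IAO charges.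

The path has a single stage. The two distances to watch, starting from the reactant end, are C5-O8 and O4-C7. At 25% of the stretch of the path in which the bonds change the electronic energy at B3LYP-D3(BJ)/def2-SVP in the gas phase is 6.2 kcal/mol above the complex of the two partners, with C5-O8 at 2.37 Å (bond order 0.09), O4-C7 at 2.12 Å (0.20).

Where does the transition state lie? The transition state lies at 61% of the stretch of the path in which the bonds change. How high is it? The calculation gives a 13.6 kcal/mol barrier in electronic energy above the complex of the two partners at B3LYP-D3(BJ)/def2-SVP in the gas phase, and beside it stands a 12.6 kcal/mol barrier in electronic energy above the complex of the two partners at ωB97M-V/def2-TZVP//B3LYP-D3(BJ)/def2-SVP in the gas phase. Taking C5-O8 and O4-C7 as a pair, how far have they come at the transition state? The two forming bonds have made 47% of their change in bond order at the transition state, on average: by that measure (under 40% early, over 60% late) it is central; where it lies on the way, in per cent of the stretch, is another measure.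

The ring through C5, N6, O4, C7 and O8 is of the exo kind at the transition state. On the other side of the transition state, look at C5-O8 and O4-C7 again. At 75% of the stretch of the path in which the bonds change the electronic energy at B3LYP-D3(BJ)/def2-SVP in the gas phase is 10.9 kcal/mol above the complex of the two partners, with C5-O8 at 1.81 Å (bond order 0.57), O4-C7 at 1.67 Å (0.68). At 75% of that stretch the path is not yet at its end: the energy there lies 17.5 kcal/mol above the minimum at the product end of the path. The step comes to a -6.6 kcal/mol reaction energy in electronic energy between the minima at the two ends of the path at B3LYP-D3(BJ)/def2-SVP in the gas phase.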